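`COC(=O)[N-:1][N+:7](C)=[CH2:8].C[Se][CH:5]=[CH2:9]>>COC(=O)[N:1]1[N:7](C)[CH2:8][CH2:9][C@H:5]1[Se]C`

`COC(=O)[N-:1][N+:7](C)=[CH2:8].C[CH:5]=[CH2:9]>>COC(=O)[N:1]1[N:7](C)[CH2:8][CH2:9][C@H:5]1C`

The pair shown is made of two reactions of a single class: each time, from left to right as drawn, a 1,3-dipolar cycloaddition of an azomethine imine to an alkene.

One group separates the two reactions: C5 of the alkene carries a methylseleno group in the methylseleno member and a methyl group in the methyl member. The left-hand side of each reaction holds two molecules. One is the azomethine imine, the same in both members: N1 bears the ester group and a negative formal charge, and N7 bears a methyl group, a positive formal charge and a double bond to the methylene carbon C8. The other is the alkene, with its double bond between C5 and the methylene end C9. The right-hand side holds one molecule, a five-membered ring of N1, N7, C8, C9 and C5, and the two formal charges are gone. C8-C9 forms between the two methylene carbons, and N1-C5 forms between the nitrogen with the ester group and the alkene carbon with the changed group. C8-N7 drops to a single bond. C9-C5 drops to a single bond. The changed group is bonded directly to C5 on both sides: an alkene carbon on the left, and on the right a ring carbon bonded to N1 and C9. C5 is an atom whose bonds change.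

The level B3LYP-D3(BJ)/def2-SVP and electronic energy are common to the four reaction energies; lower means more negative or less positive, and a lower member is named only where the two differ by more than 1.0 kcal/mol; both reaction energies are defined alike: the difference between the separate, relaxed molecules of the two sides, with the left-hand side subtracted; structures are not part of the comparison: reactants and products are the gas-phase ones in both media. Taken in the gas phase, the reaction energy is -52.3 kcal/mol in the methylseleno member's case and -50.9 kcal/mol in the methyl member's: the methylseleno member is lower in reaction energy by 1.4 kcal/mol. In a conductor-like polarizable continuum model of acetonitrile the reaction energy of the methylseleno member is -46.7 kcal/mol and that of the methyl member -47.4 kcal/mol; the two differ by 0.7 kcal/mol: too close to call. The methyl member's reaction energy less the methylseleno member's equals the energy of an exchange on paper, in which the methyl member's reaction runs forwards and the methylseleno member's backwards. The shifts from the gas phase to the conductor-like model of acetonitrile are +5.6 kcal/mol (the methylseleno member) and +3.5 kcal/mol (the methyl member); the difference between the two changes by 2.1 kcal/mol, from +1.4 kcal/mol to -0.7 kcal/mol. From 303 reactions of this class 288 pairs were formed and counted: this change of medium shifts a reaction energy by 5.5 kcal/mol and the difference within a pair by 0.8 kcal/mol, median sizes; in eight pairs out of ten the difference changes by at most 1.6 kcal/mol; of 200 pairs with a lower member in the gas phase, that member is still the lower in the conductor-like model of acetonitrile in 165, the other one in 3, and the call is too close in 32; this pair is one of the pairs counted for the class. Given a further pair from this class, the difference in the conductor-like model of acetonitrile can be put equal to the one in the gas phase, a rule that is off by 1.6 kcal/mol or less eight times out of ten; the ranking is kept in 165 of 200 ranked pairs; a difference changes by 0.8 kcal/mol in the median, a reaction energy on its own shifts by 5.5 kcal/mol: at least twice as much; whether the continuum model is right in itself, these counts do not say. Carried over unchanged, this pair's difference would be off by 2.1 kcal/mol, outside the 1.6 kcal/mol allowed; in the gas phase the lower reaction energy belongs to the methylseleno member; in the conductor-like model of acetonitrile the call is too close.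

How often such an estimate holds was counted on some computed cases of the class; for further cases it may hold less often.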